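Notes to self, reading the drawing for what sits on and next to the reacting atoms: `Fc1cccc(-c2ccc[c:7]([N:2]=[N+:5]=[N-:9])[n:6]2)c1>>Fc1cccc(-c2ccc[c:7]3[n:2][n:5][n:9][n:6]23)c1`. As drawn, from left to right, this step is an azide-tetrazole ring closure.

The reactant is a pyridine with a substituent on each of the two carbons flanking the ring nitrogen N6. C7, on one side of N6, carries the azide group, an open chain of three nitrogens attached through N2, with N5 in the middle and N9 at the free end. As drawn, N5 bears a formal plus charge and N9 a formal minus charge. The carbon on the other side of N6 carries a fluorophenyl group, with the fluorine meta to the bond joining the two aryl rings. N2, N5 and N9 have no hydrogen and no substituent on them, and neither does N6.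

The one bond drawn as forming is N6-N9, between the ring nitrogen and the free end of the azide group. That bond closes a five-membered ring whose members, in order, are C7, N2, N5, N9 and N6: one carbon and four nitrogens. C7 and N6 now belong to both this ring and the six-membered ring, which makes the product a fused bicycle. N6 has three ring bonds in the product, to C7, to N9 and to the carbon bearing the fluorophenyl group. C7-N2, drawn single in the reactant, gains double-bond character. The formal charges on N5 and N9 are gone, and the product is drawn neutral.

Barriers are heights above the reactant at its lowest located minimum; the barriers told here are electronic energies, all at B3LYP-D3(BJ)/def2-SVP; the geometries are those optimised in the gas phase, and a solvent model enters by single-point energies on them. The barrier of this step is 20.9 kcal/mol in the gas phase, 19.6 kcal/mol in a conductor-like polarizable continuum model of acetonitrile: a change of -1.3 kcal/mol. Taking the 414 counted steps of the class together, eight of ten shifts lie from -1.8 kcal/mol to -0.5 kcal/mol, around a median of -1.2 kcal/mol; this step is one of the counted; it lies within that span. With a further step of the class in view, the barrier in the conductor-like model of acetonitrile is estimated as the one in the gas phase less 1.2 kcal/mol, in most cases within 0.7 kcal/mol, the farthest that the span runs from its median; the margin is as wide as the shift scatters in the class and says nothing of a model's accuracy; more than half of the median shift is margin here (0.7 kcal/mol of 1.2 kcal/mol): the direction carries to a further step, the size much less so. For the step at hand, 20.9 kcal/mol less 1.2 kcal/mol gives 19.7 kcal/mol; the barrier computed in the conductor-like model of acetonitrile is 19.6 kcal/mol, and that leaves 0.1 kcal/mol, inside the margin; had nothing been taken off, 1.3 kcal/mol would lie between the two.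

How often such an estimate holds was counted on some computed cases of the class; for further cases it may hold less often.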